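Two bonds have to be made in `C[N+:3](=[CH2:5])[N-:4]C(=O)C(F)(F)F.COB(OC)[C:6]#[CH:2]>>COB(OC)[C:6]1=[CH:2][N:4](C(=O)C(F)(F)F)[N:3](C)[CH2:5]1`: C5-C6 and N4-C2. C5-N3 drops to a single bond. C6-C2 is drawn triple on the left and double on the right. As drawn, N3 carries the positive formal charge and N4 the negative one. The trifluoroacetyl group stands on N4, a methyl group on N3, and the boron with its two methoxy groups on C6. The product holds a five-membered ring of C5, C6, C2, N4 and N3. As drawn, from left to right, this step is a 1,3-dipolar cycloaddition of an azomethine imine to an alkyne.

Where do the structures of this step come from? The saddle point and the minima on both sides were optimised at B3LYP-D3(BJ)/def2-SVP. Every other level named here is a single point on those geometries.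

How high is the barrier at the geometry's own level? Unless something else is named, an energy here is an electronic energy at B3LYP-D3(BJ)/def2-SVP in the gas phase and a barrier is counted from the separated molecules. For this saddle point the calculation arrives at a barrier that comes to 3.3 kcal/mol above the separated molecules, in electronic energy at B3LYP-D3(BJ)/def2-SVP in the gas phase.

What do the other levels give for the same saddle point? The first single point yields a barrier that comes to 10.6 kcal/mol above the separated molecules, in electronic energy at B3LYP/6-31G(d)//B3LYP-D3(BJ)/def2-SVP in the gas phase. A second single point returns a barrier that comes to 2.6 kcal/mol above the separated molecules, in electronic energy at B3LYP-D3(BJ)/6-31G(d)//B3LYP-D3(BJ)/def2-SVP in the gas phase. The third has a barrier that comes to 5.8 kcal/mol above the separated molecules, in electronic energy at M06-2X/6-31G(d)//B3LYP-D3(BJ)/def2-SVP in the gas phase. The fourth comes out with a barrier that comes to 7.6 kcal/mol above the separated molecules, in electronic energy at M06-2X/6-311+G(d,p)//B3LYP-D3(BJ)/def2-SVP in the gas phase.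

What energy separates the two sides of the step? The geometry's own level has a -58.7 kcal/mol reaction energy between the separate, relaxed molecules of the two sides, in electronic energy at B3LYP-D3(BJ)/def2-SVP in the gas phase. The first single point yields a -50.5 kcal/mol reaction energy between the separate, relaxed molecules of the two sides, in electronic energy at B3LYP/6-31G(d)//B3LYP-D3(BJ)/def2-SVP in the gas phase. The second returns a -58.5 kcal/mol reaction energy between the separate, relaxed molecules of the two sides, in electronic energy at B3LYP-D3(BJ)/6-31G(d)//B3LYP-D3(BJ)/def2-SVP in the gas phase. The third has a -60.4 kcal/mol reaction energy between the separate, relaxed molecules of the two sides, in electronic energy at M06-2X/6-31G(d)//B3LYP-D3(BJ)/def2-SVP in the gas phase. The fourth comes out with a -54.7 kcal/mol reaction energy between the separate, relaxed molecules of the two sides, in electronic energy at M06-2X/6-311+G(d,p)//B3LYP-D3(BJ)/def2-SVP in the gas phase.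

How far does each single point stand from the geometry's own level in the barrier? Starting again with the first single point, set against B3LYP-D3(BJ)/def2-SVP, B3LYP/6-31G(d)//B3LYP-D3(BJ)/def2-SVP raises the barrier, counted from the separated molecules, by 7.3 kcal/mol; both barriers are in electronic energy in the gas phase. For the second single point, set against B3LYP-D3(BJ)/def2-SVP, B3LYP-D3(BJ)/6-31G(d)//B3LYP-D3(BJ)/def2-SVP moves the barrier, counted from the separated molecules, by 0.7 kcal/mol: the two values count as about the same; both barriers are in electronic energy in the gas phase. Turning to the third, set against B3LYP-D3(BJ)/def2-SVP, M06-2X/6-31G(d)//B3LYP-D3(BJ)/def2-SVP raises the barrier, counted from the separated molecules, by 2.5 kcal/mol; both barriers are in electronic energy in the gas phase. Finally, set against B3LYP-D3(BJ)/def2-SVP, M06-2X/6-311+G(d,p)//B3LYP-D3(BJ)/def2-SVP raises the barrier, counted from the separated molecules, by 4.3 kcal/mol; both barriers are in electronic energy in the gas phase.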